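Bonds to track in `CC[C@H]1[C@H](C=O)[C@H:8]2[CH:5]=[CH:9][C@@H:1]1[C:6](=O)[O:7]2>>O=[C:6]=[O:7].CC[C@H]1[C@H](C=O)[CH:8]=[CH:5][CH:9]=[CH:1]1`: C1-C6 breaks and C8-O7 breaks, and every other change drawn there is a change of bond order between atoms that are already joined. One molecule goes in and two come out. Note to self on the reactant: it has a six-membered carbon ring with one carbon-carbon double bond. An ester group links two opposite ring atoms: C6 sits on C1 and carries the carbonyl oxygen, and its other oxygen, O7, sits on C8. The double bond lies between C5 and C9, with C5 attached to C8 and C9 attached to C1. C1 and C8 each carry one hydrogen. The ring carbon next to C1 has an ethyl group, the ring carbon next to C8 has a formyl group, and those two substituted carbons are bonded to each other. C6 and O7 leave with the carbonyl oxygen as carbon dioxide, in which O7-C6 rises to a double bond. In the remaining ring, C1-C9 and C5-C8 each rise to a double bond, and C9-C5 drops to a single bond. C1 and C8 are now alkene carbons, each bearing one hydrogen.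

42 reactions that we have computed ourselves make up a card (the numbers of one class's reactions, counted together) of this reaction's class: each is, as drawn, a retro-Diels-Alder loss of carbon dioxide from the bicyclic adduct of a 2-pyrone and an alkene; without exception they start from the adduct of a 2-pyrone and an (E)-1,2-disubstituted alkene. A barrier counts from the minimum at the reactant end of the path; all energies are electronic, at ωB97M-V/def2-TZVP//B3LYP-D3(BJ)/def2-SVP in the gas phase. Eight of ten barriers of the card lie between 35.5 kcal/mol and 39.2 kcal/mol; the median is 38.3 kcal/mol. As an estimate for a member left out, the median of the others has a mean absolute error of 1.2 kcal/mol; for 76% of the members it lies within two kcal/mol. The estimate for this reaction is 38.3 kcal/mol: the median of the members beside it. This reaction's calculated barrier is 38.6 kcal/mol. That lies inside the span of the card's middle eight tenths. The estimate stands 0.3 kcal/mol too low, which is smaller than the 1.2 kcal/mol that the card errs by on the mean. At the saddle point, C1-C6 measures 1.77 Å to 1.89 Å in eight of ten of the card's reactions, 1.79 Å by the card's estimate and 1.77 Å in the calculation; C8-O7 measures 2.08 Å to 2.22 Å in eight of ten of the card's reactions, 2.18 Å by the card's estimate and 2.18 Å in the calculation.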